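A: In `N#CCCSC(=S)N[CH2:8]c1nnc(-c2ccccc2)s1.O=C1c2ccccc2C(=O)[N:6]1[O:7]>>N#CCCSC(=S)N[CH:8]c1nnc(-c2ccccc2)s1.O=C1c2ccccc2C(=O)[N:6]1[OH:7]`, H8-O7 forms and C8-H8 breaks.

B: What kind of step is that?

A: This is a hydrogen atom transfer to the phthalimide N-oxyl radical.

B: Which groups sit on the reacting atoms?

A: In the substrate, C8 is a methylene carbon. It carries H8, a second hydrogen, a nitrogen and a ring carbon. The ring has five atoms, among them two adjacent nitrogens and one sulfur, and a phenyl group sits on its other carbon.

B: And the nitrogen on C8?

A: It carries one hydrogen and a thiocarbonyl carbon. That carbon also bears a second sulfur, and an ethylene chain joins this sulfur to a cyano group.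

B: What does the other partner bring?

A: In the phthalimide oxyl, O7 sits on N6, and N6 stands between two carbonyl carbons. Those carbonyls belong to a five-membered ring fused to a benzene ring.

B: How long is the breaking bond at the transition state, set beside the reactant?

A: The computation gives a C8-H8 distance of 1.09 Å at the start of the path and a C8-H8 distance of 1.31 Å at the saddle point.

B: And the bond to O7, set beside the product?

A: The optimised structures show an H8-O7 distance of 1.24 Å at the transition state and an H8-O7 distance of 0.98 Å in the path's last minimum.

B: H8 lands on O7, and O7 is bonded to N6. What does N6-O7 look like across the three structures?

A: Its lengths are an N6-O7 distance of 1.25 Å at the path's start, an N6-O7 distance of 1.32 Å at the transition state and an N6-O7 distance of 1.37 Å in the path's last minimum.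

B: Now the energy. How high is the climb, and where does the step come out?

A: OrbMol v2 (a neural network potential) produced energies and coordinates. The potential imitates ωB97M-V/def2-TZVPD. A small network trained on related steps at the potential's target DFT level corrected the electronic energies. The scale is gas-phase free energy (298 K, 1 atm, Grimme's treatment of low modes), from the partners' complex. The hydrogen transfer here has an activation barrier of 17.3 kcal/mol. The same step closes with an energy change of -6.0 kcal/mol from one end of the path to the other, with the products still together as one complex. The start is one located arrangement of the partners, in one conformer, which need not be the lowest. The drawing leaves out a hydrogen bond from the former H8 to a nitrile nitrogen, present at the end. The thermal terms were taken from the potential without the correction.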